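How high is the climb when the end nitrogen of a diazo group has to reach the methylene end of the neighbouring alkene and close a ring?

The step as drawn is `COC(=O)[C:3]([C:7](C(C)=O)=[CH2:2])=[N+:5]=[N-:9]>>COC(=O)[C:3]1=[C:7](C(C)=O)[CH2:2][N:9]=[N:5]1`.

As drawn, from left to right, this step is a 1,5-electrocyclisation of a vinyldiazo compound to a 3H-pyrazole.

Start with the structures. C3 carries the methyl ester and the diazo group, with N5 attached to it and N9 at the end. C3 is also joined to C7, which bears the acetyl group and the double bond to the methylene carbon C2. The drawn product holds a five-membered ring. Its members are C3, C7, C2, N9 and N5, and the new bond that closes it is C2-N9. C2-C7 and C3-N5 drop to single bonds, and C7-C3 rises to a double bond. N5-N9 is drawn double on both sides.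

What is open is how close the two ring-closing atoms stand at the saddle point, and how far each bond has moved by then. By bond order is meant the Wiberg bond order in the IAO basis, by charge the IAO charge, at B3LYP-D3(BJ)/def2-SVP.

The optimised saddle structure has a C2-N9 distance of 2.16 Å at the transition state and a bond order of 0.46 for C2-N9. In the finished ring this bond ends at a C2-N9 distance of 1.45 Å at the product end of the path. C2-N9 has covered 42% of the way to its product bond order at the transition state.

What of three of the other bonds? The saddle point carries a bond order of 1.41 for C2-C7, a bond order of 1.37 for C7-C3 and a bond order of 2.15 for N5-N9.

Does charge shift between the two atoms that are bonding? The methylene carbon shows -0.24 e on C2 at the reactant end of the path beside -0.33 e on C2 at the transition state. The end nitrogen shows -0.07 e on N9 at the reactant end of the path beside -0.06 e on N9 at the transition state.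

Where does this point lie between the open chain and the ring, and does anything interrupt the way there? The transition state is central, and the path runs in one stage.

Now the opening question. For the energies, energies are given in free energy (low modes after Grimme, 1 atm) at ωB97M-V/def2-TZVP//B3LYP-D3(BJ)/def2-SVP in the gas phase, unless something else is named, and a barrier is counted from the reactant at its lowest located minimum. Getting the open-chain diazo compound over the saddle point costs a barrier in free energy (low modes after Grimme, 1 atm) above the reactant at its lowest located minimum at ωB97M-V/def2-TZVP//B3LYP-D3(BJ)/def2-SVP in the gas phase that comes to 30.2 kcal/mol.

And where does the step end? The ring closure comes out with a reaction energy in free energy (low modes after Grimme, 1 atm) between the separate, relaxed molecules of the two sides at ωB97M-V/def2-TZVP//B3LYP-D3(BJ)/def2-SVP in the gas phase that comes to -4.7 kcal/mol.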